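I start with the drawing. `FC(F)(F)O/[C:9](=[CH:7]\CCC[CH:8]=[CH2:2])[CH:6]=[CH2:1]>>FC(F)(F)O[C:9]1=[CH:6][CH2:1][CH2:2][C@@H:8]2CCC[C@@H:7]21` C9 carries the trifluoromethoxy group. C9 is doubly bonded to C7 and singly bonded to C6. C6 is doubly bonded to the end carbon C1. C7 carries a chain of three methylene groups, and that chain runs to C8. C8 is doubly bonded to the end carbon C2. No other group sits on these atoms.

Two bonds form: C7-C8 and C1-C2. C9-C6 rises to a double bond. C7-C9, C6-C1 and C8-C2 each drop to a single bond. The product as drawn has a six-membered ring fused to a five-membered ring. I commit to that.

As drawn, from left to right, this step is an intramolecular Diels-Alder reaction.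

The ring fusion at the saddle point is cis.

What would the structures alone suggest? The forecaster reasoned that the trifluoromethoxy group would donate weakly and withdraw strongly. It judged the diene and the plain terminal alkene a poorly matched pair. It expected that mismatch to push the barrier up. The forecaster argued that the tether would remove much of the orientational cost. It reasoned that folding the flexible chain would add to the barrier. It thought the short chain would impose no strong penalty at the cis saddle point. For the overall energy, the forecaster reasoned that trading two pi bonds for two sigma bonds should run strongly downhill. It expected the cis-fused framework to give a little of that back.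

Now I fix the frame. The setting, unless another is named: electronic energy, ωB97M-V/def2-TZVP//B3LYP-D3(BJ)/def2-SVP, the gas phase, with a barrier measured from the reactant at its lowest located minimum.

How high is the climb? The calculation has a barrier of 27.2 kcal/mol in electronic energy above the reactant at its lowest located minimum at ωB97M-V/def2-TZVP//B3LYP-D3(BJ)/def2-SVP in the gas phase.

The blind forecast of 27.0 kcal/mol for the barrier in electronic energy above the reactant at its lowest located minimum at ωB97M-V/def2-TZVP//B3LYP-D3(BJ)/def2-SVP in the gas phase turned out 0.2 kcal/mol too low, which counts as a hit.

Where else can the count start? The reactant end of the path is a starting point of its own. That zero gives a barrier of 25.5 kcal/mol in electronic energy above the minimum at the reactant end of the path at ωB97M-V/def2-TZVP//B3LYP-D3(BJ)/def2-SVP in the gas phase.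

Next I keep the geometries and change the level. On the geometries optimised at B3LYP-D3(BJ)/def2-SVP, the saddle point's and those of the minima on both sides, the barrier in electronic energy above the reactant at its lowest located minimum in the gas phase comes to 21.5 kcal/mol at B3LYP-D3(BJ)/def2-SVP, 27.4 kcal/mol at ωB97X-D/6-311+G(d,p), 25.4 kcal/mol at ωB97X-D/def2-SVP, 28.3 kcal/mol at ωB97X-D/def2-TZVP and 27.2 kcal/mol at ωB97M-V/def2-TZVP.

I take the shifts one at a time. Going from B3LYP-D3(BJ)/def2-SVP to ωB97X-D/def2-SVP//B3LYP-D3(BJ)/def2-SVP, in electronic energy in the gas phase, raises the barrier, counted from the reactant at its lowest located minimum, by 3.9 kcal/mol. Next, going from B3LYP-D3(BJ)/def2-SVP to ωB97X-D/6-311+G(d,p)//B3LYP-D3(BJ)/def2-SVP, in electronic energy in the gas phase, raises the barrier, counted from the reactant at its lowest located minimum, by 5.9 kcal/mol. Then, going from B3LYP-D3(BJ)/def2-SVP to ωB97X-D/def2-TZVP//B3LYP-D3(BJ)/def2-SVP, in electronic energy in the gas phase, raises the barrier, counted from the reactant at its lowest located minimum, by 6.8 kcal/mol.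

Where does the step lead? The path ends at a reaction energy of -41.6 kcal/mol in electronic energy between the minima at the two ends of the path at ωB97M-V/def2-TZVP//B3LYP-D3(BJ)/def2-SVP in the gas phase. I also note a reaction energy of -37.9 kcal/mol in electronic energy between the minima at the two ends of the path at B3LYP-D3(BJ)/def2-SVP in the gas phase. I keep a reaction energy of -39.9 kcal/mol in electronic energy between the reactant and the product, each at its lowest located minimum at ωB97M-V/def2-TZVP//B3LYP-D3(BJ)/def2-SVP in the gas phase.

The blind forecast of -38.0 kcal/mol for the reaction energy in electronic energy between the reactant and the product, each at its lowest located minimum at ωB97M-V/def2-TZVP//B3LYP-D3(BJ)/def2-SVP in the gas phase turned out 1.9 kcal/mol too high, which counts as a hit.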